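The bonds to be made and broken are read from the reaction as drawn, `CC(C)(C)[N+:7](=[CH2:9])[O-:1].N#C[C:2](C#N)=[CH2:8]>>CC(C)(C)[N:7]1[CH2:9][CH2:8][C:2](C#N)(C#N)[O:1]1`. As drawn, from left to right, this step is a 1,3-dipolar cycloaddition of a nitrone to an alkene.

Two bonds have to be made, C9-C8 and O1-C2, and no bond is drawn as breaking outright. C9-N7 drops to a single bond, and so does C8-C2. Between N7 and O1 the drawing has a single line on both sides of the arrow.

The left-hand molecule, `[CH2:9]=[N+:7]([O-:1])C(C)(C)C`, is the nitrone. Its nitrogen N7 carries a formal positive charge and three substituents: a tert-butyl group, the methylene carbon C9 through the double bond, and O1, which carries a formal negative charge. The molecule is neutral overall, its two charges lying on neighbouring atoms. The partner, `[CH2:8]=[C:2](C#N)C#N`, is an alkene whose two ends differ. C2 bears two cyano groups, whereas C8 bears two hydrogens. C9 is likewise a methylene carbon with two hydrogens, and O1 has no substituent beyond N7.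

The drawn connection pairs the ends in one sense: the oxygen goes to the carbon with the cyano groups, and the two methylene carbons go to each other. The tert-butyl group and the two cyano groups stand at no bond that changes, and no hydrogen moves.

The product, `CC(C)(C)[N:7]1[CH2:9][CH2:8][C:2](C#N)(C#N)[O:1]1`, holds a five-membered ring closed by the two new bonds, with no formal charge on any atom. C2 now bears O1, C8 and both cyano groups, and N7 bears the tert-butyl group, C9 and O1.

Geometries from B3LYP-D3(BJ)/def2-SVP; on them electronic energies in the gas phase, barriers from the complex of the two partners. The barriers here count from the complex to which the two molecules first bind: at B3LYP-D3(BJ)/def2-SVP it lies 8.8 kcal/mol below them, and from them the barrier would read -3.7 kcal/mol, a negative number. The depth of the complex is no sharp number here: in a double-zeta basis close partners borrow each other's basis functions, and that lowers both the complex and the transition state by a few kcal/mol against the separated molecules. At B3LYP-D3(BJ)/def2-SVP this step's barrier is 5.1 kcal/mol, at ωB97M-V/def2-TZVP 9.0 kcal/mol: a move by +3.9 kcal/mol. The class's own record, 386 steps computed alike: a median move of +2.8 kcal/mol, eight of ten from +1.4 kcal/mol to +4.1 kcal/mol: this step lies inside that span. A next step of this class computed alike: its barrier at B3LYP-D3(BJ)/def2-SVP plus the class's median, give or take 1.4 kcal/mol, is what to expect at ωB97M-V/def2-TZVP: it held in eight of ten or more of these steps. On this step itself 5.1 kcal/mol with the median added gives 7.9 kcal/mol, 1.1 kcal/mol from the 9.0 kcal/mol at ωB97M-V/def2-TZVP: within that allowance; without the median added the miss is 3.9 kcal/mol; this step is itself among the 386 steps counted.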